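Let us begin with what sits on the atoms that react, reading from the step we have on the board: `N#C[C:8](=[CH2:6])[CH-:7][N+:1]#[C:3]C(F)(F)F>>N#C[C:8]1=[CH:7][N:1]=[C:3](C(F)(F)F)[CH2:6]1`. A cyano group sits on C8 and a trifluoromethyl group sits on C3. C8 also carries C6, a methylene end joined to it by a double bond, and C7, which bears one hydrogen and the negative formal charge. Next to C7 stands N1 with the positive formal charge, and N1 in turn is joined to C3 by a triple bond. So the chain runs C6, C8, C7, N1, C3, and on the left its two ends share no bond.

As drawn, from left to right, this step is a 1,5-electrocyclisation of a C-vinyl nitrile ylide.

The molecule on the right holds a ring of five atoms. Going round it we meet C3, C6, C8, C7 and N1. One bond forms in this ring, C3-C6, and it joins the carbon with the trifluoromethyl group to the methylene end. As drawn, C7-C8 rises to a double bond, C8-C6 drops to a single bond and N1-C3 drops from a triple to a double bond. The formal charges on C7 and N1 are gone on the right. C6 keeps its two hydrogens, C7 keeps its one, and the cyano group stays on C8.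

We fix our conventions before walking along the path: unless the sentence names something else, read every energy as electronic energy at B3LYP-D3(BJ)/def2-SVP in the gas phase and every barrier as measured from the minimum at the reactant end of the path. Likewise, the charges are IAO charges and the bond orders are of Wiberg's kind, in the IAO basis.

We start the walk at C3 and C6, the two atoms of the new bond. 3% of the way along the stretch of the path in which the bonds change, the electronic energy at B3LYP-D3(BJ)/def2-SVP in the gas phase lies 9.9 kcal/mol above the minimum at the reactant end of the path; C3-C6 measures 2.77 Å (bond order 0.14).

Where does the transition state lie on this path? 31% of the stretch of the path in which the bonds change lies before the transition state.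

How far apart do C3 and C6 stand at that place? 31% of the way along the stretch of the path in which the bonds change, the electronic energy at B3LYP-D3(BJ)/def2-SVP in the gas phase lies 13.2 kcal/mol above the minimum at the reactant end of the path; C3-C6 measures 2.46 Å (bond order 0.31).

How high is the climb to it? The calculation finds a 13.2 kcal/mol barrier in electronic energy above the minimum at the reactant end of the path at B3LYP-D3(BJ)/def2-SVP in the gas phase. Beside it we write an 11.9 kcal/mol barrier in electronic energy above the minimum at the reactant end of the path at ωB97M-V/def2-TZVP//B3LYP-D3(BJ)/def2-SVP in the gas phase.

How much of C3-C6 exists at the saddle point? At the transition state the forming bond stands at 24% of its change in bond order; under 40% counts as early and over 60% as late, so it is early; the per cent of the stretch measures something else, the place on the way.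

And at what place on the stretch does C3-C6 pass the middle of its change? C3-C6 reaches half of its change at 50% of the stretch of the path in which the bonds change. The path has a single stage.

Now back to C3 and C6 at the close of the stretch. 100% of the way along the stretch of the path in which the bonds change, the electronic energy at B3LYP-D3(BJ)/def2-SVP in the gas phase lies 29.2 kcal/mol below the minimum at the reactant end of the path; C3-C6 measures 1.64 Å (bond order 0.97). The point at 100% of that stretch is not the path's end: its energy stands 16.9 kcal/mol above the minimum at the product end of the path. For the step as a whole, the calculation arrives at a reaction energy that comes to -46.1 kcal/mol in electronic energy between the minima at the two ends of the path at B3LYP-D3(BJ)/def2-SVP in the gas phase.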